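We stand at the reactant end of the path, with no bond yet changed, and write the whole step on the board: `CCCS(=O)(=O)[N:9]=[S@:8](C)[CH2:7][C:2](C)=[CH2:3]>>CCCS(=O)(=O)[N:9]([CH2:3][C:2](C)=[CH2:7])[S:8]C`. Let us read the left side slowly. S8 carries three groups: a methyl group, the carbon C7, and N9, to which it is drawn with a double bond. S8 is drawn as a stereocentre. N9 in turn bears a sulfonyl group with a propyl chain on it. From C7 the chain runs to C2, which carries a methyl group of its own and a double bond to C3. So C3 is a methylene end, with only hydrogens besides C2.

Now the right side. N9 has three neighbours: C3, S8 and the sulfonyl sulfur. S8 keeps its methyl group and its link to N9, drawn there as a single bond. C7 has become the methylene end, doubly bonded to C2.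

The step drawn here, read from left to right, is a [2,3] rearrangement of an allyl sulfilimine to an N-allyl sulfenamide.

Comparing the two sides, C3-N9 forms and C7-S8 breaks. Between them, C3-C2 drops to a single bond and C2-C7 rises to a double bond. The allyl unit therefore leaves sulfur at one end and arrives at nitrogen through the other end. The propyl chain, the sulfonyl group and the two methyl groups look the same on both sides. Two matters stay open as we walk along the path: where the transition state lies, and how the changes at the two drawn bonds are timed.

For the numbers that come next, the level is B3LYP-D3(BJ)/def2-SVP in the gas phase, the energies are given in electronic energy and a barrier is counted from the minimum at the reactant end of the path, unless something else is named. Bond orders are Wiberg bond orders in the IAO basis.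

Now the path itself. The path runs in one stage. Where on it does the transition state lie? The transition state comes at 44% of the stretch of the path in which the bonds change. Looking at C3-N9 and C7-S8 on the computed path, the point at 44% of the stretch of the path in which the bonds change has an electronic energy at B3LYP-D3(BJ)/def2-SVP in the gas phase of 8.2 kcal/mol above the minimum at the reactant end of the path, with 2.38 Å for C3-N9 (bond order 0.24), 2.39 Å for C7-S8 (0.40). How far have the two bonds moved in their bond orders at that saddle point? At the transition state the two forming and breaking bonds stand, on average, at 38% of their change in bond order; under 40% counts as early and over 60% as late, so it is early; the per cent of the stretch measures something else, the place on the way.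

The climb to this saddle point is, in the calculation, a barrier that comes to 8.2 kcal/mol in electronic energy above the minimum at the reactant end of the path at B3LYP-D3(BJ)/def2-SVP in the gas phase. Beside it stands a barrier that comes to 19.7 kcal/mol in electronic energy above the minimum at the reactant end of the path at ωB97M-V/def2-TZVP//B3LYP-D3(BJ)/def2-SVP in the gas phase.

Do C3-N9 and C7-S8 change together, or one after the other? Along the path C3-N9 lags behind C7-S8. Bond by bond on the computed path, C7-S8 has made half of its change by 43% of the stretch of the path in which the bonds change, and C3-N9 has made half of its change by 67% of that stretch.

Then, with C3-N9 and C7-S8 in view once more, the point at 74% of the stretch of the path in which the bonds change has an electronic energy at B3LYP-D3(BJ)/def2-SVP in the gas phase of 2.6 kcal/mol above the minimum at the reactant end of the path, with 1.96 Å for C3-N9 (bond order 0.59), 2.68 Å for C7-S8 (0.14). At 74% of that stretch the path is not yet at its end: the energy there lies 28.5 kcal/mol above the minimum at the product end of the path. The calculation assigns the step a reaction energy that comes to -25.9 kcal/mol in electronic energy between the minima at the two ends of the path at B3LYP-D3(BJ)/def2-SVP in the gas phase. Oxidised sulfur needs a larger basis than def2-SVP. B3LYP-D3(BJ)/def2-SVP puts this step's reaction energy too low: on the same geometries ωB97M-V/def2-TZVP gives -16.1 kcal/mol.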